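Student: Which atoms react in this step, what sits on them, and which bonds change?

Tutor: Start from the groups in the drawing, `C[C:2](C)=[S+:8][O-:4].C[C:7]#[C:6]C=O>>C[C:2]1(C)[S:8][O:4][C:7](C)=[C:6]1C=O`. Two molecules stand on the left. In the sulfur-bearing molecule, C2 carries two methyl groups and a double bond to S8; S8 has a formal positive charge and a single bond to O4, which has a formal negative charge. In the other molecule, C6 and C7 share a triple bond; C7 carries a methyl group and C6 carries an aldehyde group. The step drawn here, read from left to right, is a 1,3-dipolar cycloaddition of a sulfine (a thiocarbonyl oxide) to an alkyne. One molecule stands on the right, with a five-membered ring of C2, S8, O4, C7 and C6. Two bonds are new: C2-C6 joins the sulfine carbon to the alkyne carbon with the aldehyde group, and O4-C7 joins the sulfine oxygen to the alkyne carbon with the methyl group. No drawn bond is gone. C2-S8 drops to a single bond, and C6-C7, triple on the left, is a double bond in the ring. S8 and O4 carry no formal charge on the right. C2 has four single bonds, to its two methyl groups, S8 and C6. C7 has O4 and its methyl group as its other neighbours, and C6 has C2 and its aldehyde group.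

By reaction energy is meant the difference between the separate, relaxed molecules of the two sides; the two levels differ in how the energy is computed, not in the structures: the geometries are those of B3LYP-D3(BJ)/def2-SVP; all energies are electronic energies in the gas phase. At B3LYP/def2-SVP this step's reaction energy is -59.3 kcal/mol; at B3LYP-D3(BJ)/def2-SVP it is -68.2 kcal/mol: the reaction energy shifts by -8.9 kcal/mol. Within the class, over 679 counted steps, the same change of level shifts the reaction energy by -8.7 kcal/mol in the median, by -10.6 kcal/mol to -6.5 kcal/mol in eight of ten; this step is among those counted and lies inside that span. For a further step of this class, the reaction energy at B3LYP-D3(BJ)/def2-SVP is estimated as the one at B3LYP/def2-SVP less 8.7 kcal/mol, allowing 2.2 kcal/mol (how far that span reaches from its median); such a margin covers the move from one level to the other and says nothing of the error left at the second. Worked on this step, -59.3 kcal/mol less 8.7 kcal/mol makes -68.0 kcal/mol, against -68.2 kcal/mol at B3LYP-D3(BJ)/def2-SVP, 0.2 kcal/mol away, inside the margin. A basis as small as def2-SVP describes oxidised sulfur poorly. With the geometries unchanged, a better level, ωB97M-V/def2-TZVP, gives this step a reaction energy of -56.3 kcal/mol.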